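The first structure, `CC(O)C(N)C=O`, is a four-carbon aldehyde with two heteroatom groups on its backbone. With labels it reads `N[CH:6]([CH:1]=[O:7])[CH:2](O)[CH3:4]`. C1 is the aldehyde carbon, doubly bonded to O7 and carrying one hydrogen. Next to it stands C6, which bears the amino group. C6 is also bonded to C2, which bears the hydroxyl group, and the methyl carbon C4 sits on C2 at the tail of the backbone. The molecule is open-chain and neutral as drawn.

One atom, one label, from the first structure to the last: that is our bookkeeping. Among like atoms of a molecule the calculations do not say which one carries a label on. From the first structure to the last, by the labels: C4-C1 and O7-C2 are there at the end and were not at the start; C2-C4 was there at the start and is not at the end; C6-C1 breaks and forms again on the way.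

That leaves plain questions. What molecules stand between the two ends of this chain of steps? How do the saddle points look, and how high does each one lie?

Take the first step by itself. In step 1 C4-C1 forms and C2-C4 and C6-C1 break. In the reactant the methyl carbon C4 is on C2; in the products it is on C1, and C1 is no longer bonded to C6. Two molecules result. One is `CC=O`, acetaldehyde, with labels `[O:7]=[CH:1][CH3:4]`: the carbonyl group of C1 and O7 is kept as drawn, and the place on C1 where C6 stood is taken by C4. The other is `N/C=C/O`, with labels `N/[CH:6]=[CH:2]/O`: C6 and C2 have each given up one carbon neighbour, and C2-C6 rises to a double bond. The amino group is on C6 and the hydroxyl group on C2, drawn trans across that double bond.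

At the saddle point the reacting atoms C1, C6, C2 and C4 form a ring of four atoms. How long are the three bonds that form or break in that picture? The optimised structure has 1.92 Å for C4-C1 and 2.30 Å for C2-C4 and 1.63 Å for C6-C1 at the saddle point of step 1. A word on the measures that come next: charges are IAO charges and bond orders are Wiberg bond orders in the IAO basis, at B3LYP-D3(BJ)/def2-SVP on the data set's geometries. By them the calculation finds a bond order of 0.56 for C4-C1 at the saddle point of step 1, a bond order of 0.26 for C2-C4 and a bond order of 0.78 for C6-C1. For the bond between the two carbons that bear the heteroatom groups it gives a bond order of 1.08 for C2-C6.

What does this step cost in energy? The energies are electronic energies, without zero-point or thermal corrections; the level is B3LYP-D3/TZVP, the medium the gas phase; a barrier counts from the side before its step, each molecule optimised on its own. Bond orders and charges are ours, at B3LYP-D3(BJ)/def2-SVP on the RGD1 data set's geometries; the energies, at B3LYP-D3/TZVP, are the set's own; it tied each saddle point to its reaction by a trained classifier and reports no path followed from any of them at a DFT level. The answer is a barrier of 78.0 kcal/mol for step 1. The two product molecules come with a reaction energy of 21.2 kcal/mol for step 1. The way back has a reverse barrier of 56.8 kcal/mol for step 1.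

The second step takes these two molecules as its reactants. In step 2 C1-C6 and O7-C2 form. C1, the carbonyl carbon of acetaldehyde, is joined to C6, the alkene carbon with the amino group, and O7 is joined to C2, the alkene carbon with the hydroxyl group. C2-C6 drops to a single bond, and C1-O7 drops to a single bond as well. The product is `C[C@H]1O[C@@H](O)[C@@H]1N`, with labels `N[C@@H:6]1[C@@H:1]([CH3:4])[O:7][C@H:2]1O`. It is a four-membered ring holding one oxygen and three carbons. Around the ring, O7 stands between C1 and C2, and C6 is bonded to both C1 and C2. Each ring carbon has one substituent: the methyl carbon C4 on C1, the amino group on C6, the hydroxyl group on C2. C2 carries two oxygens in this drawing, the ring oxygen O7 and that of its hydroxyl group. The three ring carbons are drawn as stereocentres.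

At the saddle point of this step the reacting atoms form a ring of four atoms as well: C1, C6, C2 and O7. How far apart are the two pairs of atoms that are to be bonded? The computed geometry shows 1.84 Å for C1-C6 and 2.16 Å for O7-C2 at the saddle point of step 2. The two new bonds come with a bond order of 0.57 for C1-C6 and a bond order of 0.24 for O7-C2. The alkene bond and the carbonyl bond show a bond order of 1.16 for C2-C6 and a bond order of 1.26 for C1-O7. In energy, the ring closure has a barrier of 43.9 kcal/mol for step 2. It comes with a reaction energy of -9.2 kcal/mol for step 2, and the reverse reaction has a reverse barrier of 53.1 kcal/mol for step 2.

How does the profile look as a whole, with the two steps laid end to end? We have joined these steps, which the data set holds as separate entries: one entry's product side is the next entry's reactant side, and its energies in the two entries agree within 0.05 kcal/mol. The numbers do not say that a molecule would take this road. On the joined chain we find the products of step 1 lying 21.2 kcal/mol above the starting molecule. On where this road stops: this chain ends 12.0 kcal/mol above the starting molecule. On its top: the highest point of this chain is the saddle point of step 1, 78.0 kcal/mol above the starting molecule. For the second step: the products of step 1 lie 21.2 kcal/mol above the starting molecule; step 2's barrier is 43.9 kcal/mol; so its saddle point lies 65.1 kcal/mol above the starting molecule. And with the two barriers side by side: step 1 has the largest barrier, 78.0 kcal/mol, which is also the largest rise to any later saddle point: judged by electronic energy, it is the slowest step of this chain.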